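The bonds to be made and broken can be read from the labels in `C[C:5](=[O:9])/[CH:1]=[CH:7]\[O:2][SiH2:3]c1ccc(C#N)cc1>>C/[C:5]([O:9][SiH2:3]c1ccc(C#N)cc1)=[CH:1]/[CH:7]=[O:2]`. O9-Si3 forms and O2-Si3 breaks. As drawn, from left to right, this step is a 1,5-shift of a silyl group between the two oxygens of a silyl enol ether of a 1,3-dicarbonyl compound.

The reactant carries a methyl ketone: C5 bears the methyl group, is double-bonded to O9 and is single-bonded to C1. C1 bears one hydrogen and is double-bonded to C7, which bears one hydrogen and O2. Si3 sits on O2 and bears two hydrogens and a benzene ring, and that ring has a cyano group at the position para to silicon. As drawn, C5 and O2 stand cis across the C1-C7 double bond. The two oxygens are therefore the ends of a chain of three carbons, C5, C1 and C7. Silicon starts on O2 and has to end on O9.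

The other four bond changes run along that chain. O9-C5 drops to a single bond, C5-C1 rises to a double bond, C1-C7 drops to a single bond, and C7-O2 rises to a double bond. The groups on silicon, the methyl group on C5 and the hydrogens on C1 and C7 stay where they are.

In the product, O9 bears Si3, and C5 bears the methyl group, O9 and a new double bond to C1. C7 is an aldehyde carbon, with its hydrogen and a new double bond to O2, and O2 bears nothing else. As drawn, O9 and C7 stand cis across the new C5-C1 double bond.

Electronic energies in the gas phase, barriers from the reactant at its lowest located minimum; both levels on geometries from B3LYP-D3(BJ)/def2-SVP. This step's barrier reads 4.6 kcal/mol at B3LYP-D3(BJ)/def2-SVP and 4.7 kcal/mol at B3LYP-D3(BJ)/def2-TZVP, a move by +0.1 kcal/mol. Over 49 steps of the class, computed alike, that change has a median of +0.8 kcal/mol; its middle eight tenths run from +0.2 kcal/mol to +1.5 kcal/mol: this step lies under the lower end of that span. For a next step of this class computed alike: add the class's median to the barrier at B3LYP-D3(BJ)/def2-SVP and allow for 0.7 kcal/mol: so near the sum came to the barrier at B3LYP-D3(BJ)/def2-TZVP in eight of ten or more of these steps. This step's own sum, 5.4 kcal/mol, misses its barrier at B3LYP-D3(BJ)/def2-TZVP by 0.7 kcal/mol: within the allowance.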